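The step `Clc1ccccc1[C:6]#[N+:5][O-:1].C[C:2]1=[CH:4]C1>>C[C@@:2]12C[C@@H:4]1[O:1][N:5]=[C:6]2c1ccccc1Cl` has to make two new bonds, C6-C2 and O1-C4, in the same step. No bond is lost outright. C6-N5, a triple bond in the nitrile oxide as drawn, drops to a double bond. C2-C4, the ring double bond of the cyclopropene, drops to a single bond. O1-N5 is drawn as a single bond on both sides of the arrow. In the nitrile oxide, C6 carries the ortho-chlorophenyl group and N5 carries O1; as drawn, N5 bears a formal positive charge and O1 a formal negative charge. In the cyclopropene, C2 carries the methyl group, C4 carries one hydrogen, and the third ring atom is a methylene carbon bonded to both. The chain C6, N5, O1 spans the two ends of C2-C4: C6 bonds to the methyl-bearing C2, and O1 bonds to the hydrogen-bearing C4. The three carbons of the small ring are still bonded to one another in the product, where C2-C4 is a shared edge. O1, N5, C6, C2 and C4 make up a five-membered ring as drawn in the product, and N5 there is neutral, with a double bond to C6 and a single bond to O1. C2 ends with four carbon neighbours: the methyl carbon, the methylene carbon, C4 and C6. Both C2 and C4 are stereocentres as drawn. At the saddle point the reacting atoms form a ring of five atoms. How high is the barrier to that arrangement? No structure was relaxed in a solvent: each number there rests on single points at the gas-phase geometries and is set against the gas phase; energies are electronic, at B3LYP-D3(BJ)/def2-SVP, the barrier counted from the complex of the two partners; 0.5 kcal/mol or less counts as about the same. The calculation gives a barrier of 14.6 kcal/mol in the gas phase for the step. The chlorine stays on its aryl ring, on the carbon adjacent to the one bonded to C6. Acetonitrile raises the barrier by 0.3 kcal/mol in the conductor-like model and raises it by 0.5 kcal/mol in SMD: both count as about the same as in the gas phase. The methyl group stays on C2. Toluene raises the barrier by 0.1 kcal/mol in the conductor-like model and raises it by 0.6 kcal/mol in SMD: the first counts as about the same as in the gas phase. Between the two solvents in the conductor-like model the barrier differs by 0.2 kcal/mol, which counts as about the same. Charges are IAO charges. The labelled atoms are O1, N5 and C6 of the nitrile oxide and C2 and C4 of the cyclopropene, and the bonds that change at them are C6-C2, O1-C4, C6-N5, C2-C4 and O1-N5. Signs aside, the labelled atoms bear 0.21 e less charge at the transition state than at the reactant end of the path. Take 100 steps computed alike whose labelled atoms bear over 0.10 e less charge, signs aside, at the transition state: acetonitrile in the conductor-like model lowers the barrier in 31 of them, leaves it about the same in 36 and raises it in 33; this step is among the 36 with about the same barrier; in SMD acetonitrile leaves this step's barrier about the same.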